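All the bonds stay put on both sides of this step, and the start and the end are drawn alike. You asked what it costs to swing the rings past each other, and here is the molecule.

`c1cc2cc[cH:3][c:6](-[c:5]3[cH:2]c(cc[c:4]3[CH2:7]O[C@@H](c3n(cnc3)C)c3cnc(C#N)cc3)C#N)[c:8]2[cH:1]c1`

Read the moving part off the drawing: C5-C6 joins the benzene ring with its nitrile to the naphthalene. What happens here is a biaryl-type turn through the plane. Next to the axis, C8 belongs to a fused ring, C3 bears a hydrogen, C4 bears a methylene carbon and C2 bears a hydrogen. Both geometries and energies are those of OrbMol v2 (a neural network potential).

The forecaster took the ether-bearing carbon on C4 as the large neighbour on the benzene side and counted H1, on the ring beside C8, as an extra neighbour on the naphthalene side. From that, the forecaster pictured the rings standing almost perpendicular at the start, held a little short of square by a slight lean and by some gain from flattening. The forecaster judged the chosen passage the easier route, because the bulky carbon on C4 met only H3 while H2 met H1, whereas the other route pushed that carbon into H1. Even so, both contacts came at once, and the forecaster priced each of them, taking off some relief. At the crossing, the forecaster saw the rings bending out of plane, the central bond stretching and the angles at C5 and C6 splaying. The carbon on C4 was imagined turning H7 towards H3 and swinging its oxygen and the rest of the arm out of the plane, which kept the arm from adding much. The forecaster gave the nitrile little weight, counted the regained overlap between the rings as a small help, and settled on a moderate barrier.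

Now the calculation. The twist of one ring against the other reads 7° at the saddle, against about 65° in the first minimum and about 65° in the second minimum. The forecast of 80° for the twist at the start was about 15° too wide.

Look next at where the rings pass each other. At the transition state C4 faces C3 and C2 faces C8. Where C4 passes C3, H7···H3 closes to 1.79 Å in the transition structure. At the transition state, where C2 meets C8, H2···H1 is down to 1.70 Å.

Then take the frame around those contacts. At the transition state the torsion C4-C5-C6-C8 comes to 170°. At the transition state the angle C5-C6-C8 comes to 126°; it is 121° in the first minimum and 121° in the second minimum. In the first minimum C5-C6 is 1.49 Å, at the transition state 1.51 Å, in the second minimum 1.49 Å.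

Now for the cost of the turn. Barriers start from the first minimum, in gas-phase electronic energy. The passage meets a 21.0 kcal/mol barrier. The barrier rests on a single starting conformer. For the barrier the guess was 14.0 kcal/mol, 7.0 kcal/mol too low. The potential aims to copy ωB97M-V with def2-TZVPD. The end minus the start comes to 0.1 kcal/mol, and the two count as level. A second flat form, C4 beside C8, was left out.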